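What can be read off the drawing before anything is computed? The ring of `C[C:9]1=[C:7](c2cccc(C(F)(F)F)c2)[CH2:4][O:1][S@:5](=O)[CH2:2]1` has six members: S5, O1, C4, C7, C9 and C2. S5 is bonded to the ring oxygen O1 and to the methylene carbon C2, and it also carries a second, doubly bonded oxygen outside the ring. O1 is bonded to the methylene carbon C4. The ring's one carbon-carbon double bond joins C9 and C7. C9 bears a methyl group, and C7 bears a phenyl ring with a trifluoromethyl group in the meta position.

Which bonds have to change? The reaction as drawn is `C[C:9]1=[C:7](c2cccc(C(F)(F)F)c2)[CH2:4][O:1][S@:5](=O)[CH2:2]1>>C[C:9]([C:7](c1cccc(C(F)(F)F)c1)=[CH2:4])=[CH2:2].O=[S:5]=[O:1]`. C2-S5 breaks and C4-O1 breaks. C2-C9 rises to a double bond, C7-C4 rises to a double bond, and C9-C7 drops to a single bond. O1-S5 rises to a double bond as well. What leaves the ring is sulfur dioxide, `O=S=O`, and what stays behind is the diene `C=C(C)C(=C)c1cccc(C(F)(F)F)c1`.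

Where, then, is the fork? Both paths break the same bonds and end in the same two molecules. They go by two names, endo and exo, and in each the reacting atoms form a ring of six atoms at the transition state. Two things have to be known: which of the two has the lower barrier, and by how much. The drawing answers neither question.

A forecaster tried to answer both from the structures alone. The forecaster reasoned that the two shapes would differ in where the sulfinyl oxygen on S5 sat during ring opening. The forecaster pictured that oxygen over the forming diene in the endo shape and turned away from it in the exo shape. That oxygen should carry partial negative charge, and it should attract the allylic positive character expected to develop at C7 and C9. A lone pair on sulfur over the diene would bring repulsion with no attraction to offset it. The forecaster judged that the methyl group and the aryl ring would be too remote to overturn this. The forecaster expected that the endo path would have the lower barrier, and it guessed a figure for the gap.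

Barriers are counted from the reactant at its lowest located minimum; unless something else is named they are given in electronic energy, in the gas phase, at ωB97M-V/def2-TZVP//B3LYP-D3(BJ)/def2-SVP. On the order of the two paths, the blind forecast that the endo path would have the lower barrier holds: the barrier in electronic energy above the reactant at its lowest located minimum at ωB97M-V/def2-TZVP//B3LYP-D3(BJ)/def2-SVP in the gas phase on the exo path, 26.5 kcal/mol, is higher than that on the endo path, 22.7 kcal/mol. The blind forecast of 2.0 kcal/mol for the gap by which the endo path would lie below the other, both barriers taken in electronic energy above the reactant at its lowest located minimum at ωB97M-V/def2-TZVP//B3LYP-D3(BJ)/def2-SVP in the gas phase, came out 1.8 kcal/mol too small, which counts as a hit.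

What does the comparison come to for the two paths? The endo path is favoured over the exo path, of the paths computed, and the barrier in electronic energy above the reactant at its lowest located minimum at ωB97M-V/def2-TZVP//B3LYP-D3(BJ)/def2-SVP in the gas phase of the endo path lies 3.8 kcal/mol below that of the exo path.

What sets the two transition states apart? The terms need fixing before that can be asked: charges are IAO charges and bond orders are Wiberg bond orders in the IAO basis, at B3LYP-D3(BJ)/def2-SVP. Where on the path does each saddle point stand? The transition state is central in both paths. How evenly do the changes run at each of them? The synchronicity at the endo transition state, 0.90, is smaller than that at the exo transition state, 0.96. A sceptic next checks the breaking bonds and the atoms that carry them: the two paths are about the same in the mean share of their change in bond order that the two breaking bonds have made, the charge on C2, the charge on C4 and the charge on O1, all at the transition state. The charge on S5 needs its own look, and here the charge on S5 at the exo transition state, 1.24 e, is more negative than that at the endo transition state, 1.27 e.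

Do the two paths end apart? The reaction energy in electronic energy between the separate, relaxed molecules of the two sides at ωB97M-V/def2-TZVP//B3LYP-D3(BJ)/def2-SVP in the gas phase on the exo path, 10.0 kcal/mol, and that on the endo path, 10.0 kcal/mol, are about the same.

One check remains, on the method itself. The barrier in electronic energy above the reactant at its lowest located minimum at B3LYP-D3(BJ)/def2-SVP in the gas phase on the exo path, 21.0 kcal/mol, is higher than that on the endo path, 17.7 kcal/mol.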